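The question is how high the barrier of the step `C[C:8]#[C:9]O.C#[C:4][C:3](C)=O>>C#[C:4]/[C:9](O)=[C:8](/C)[C:3](C)=O` lies and what its transition state looks like. The forecaster could see the structures, the bonds that change, the level and the medium, but it could see no number of the calculation. Partner A is `C#[C:4][C:3](C)=O`, which bears C3 and C4, and partner B is `C[C:8]#[C:9]O`, which bears C8 and C9. In partner A, C3 carries a methyl group and the carbonyl oxygen and is joined to C4 of the terminal triple bond. In partner B, C8 carries a methyl group, C9 carries the hydroxyl group, and a triple bond joins the two. As drawn, C3-C8 and C4-C9 form, C3-C4 breaks, and C9-C8 goes from a triple bond to the double bond of the product. The reacting atoms form a ring of four atoms at the transition state.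

The forecaster reasoned that the hydroxyl group on C9 would make C8 the nucleophilic end of the triple bond. The carbonyl group on C3 should make that carbon the electrophilic site. In the forecaster's view C4 could tolerate carbanion-like character as it swings toward C9. From this one would expect a C3-C8 contact already short at the transition state and a C4-C9 contact that would lag and stay long. The forecaster judged a four-membered cyclic array geometrically awkward, and it expected the bending of the triple bond to weigh on the barrier despite the polar help. The forecaster concluded that the transition state would be central, with one forming bond advanced and the other retarded.

The optimised transition state has a C3-C8 distance of 1.66 Å at the transition state. The forecast of 2.02 Å for C3-C8 came out 0.36 Å too long. The same structure has a C4-C9 distance of 2.07 Å. The forecast of 2.32 Å for C4-C9 came out 0.25 Å too long. The finished bonds come with a C3-C8 distance of 1.49 Å at the product end of the path and a C4-C9 distance of 1.43 Å. For the bond that breaks, partner A starts with a C3-C4 distance of 1.47 Å at the reactant end of the path, and the saddle point has a C3-C4 distance of 1.63 Å at the transition state.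

The height of the saddle point is the next question. Barriers are counted from the separated molecules; unless something else is named they are given in electronic energy, in the gas phase, at ωB97M-V/def2-TZVP//B3LYP-D3(BJ)/def2-SVP. A first value is a barrier of 43.1 kcal/mol in electronic energy above the separated molecules at B3LYP-D3(BJ)/def2-SVP in the gas phase. The final value comes to a barrier of 48.2 kcal/mol in electronic energy above the separated molecules at ωB97M-V/def2-TZVP//B3LYP-D3(BJ)/def2-SVP in the gas phase. The blind forecast of 36.0 kcal/mol for the barrier in electronic energy above the separated molecules at ωB97M-V/def2-TZVP//B3LYP-D3(BJ)/def2-SVP in the gas phase came out 12.2 kcal/mol too low.

What does each partner pay for its shape? The electronic distortion energy of partner B at B3LYP-D3(BJ)/def2-SVP in the gas phase, 21.7 kcal/mol, is smaller than that of partner A, 32.2 kcal/mol. Between the two partners in that shape, the calculation finds an electronic interaction energy of -10.9 kcal/mol between the two distorted partners at the transition state at B3LYP-D3(BJ)/def2-SVP in the gas phase. What of the frontier orbitals? Partner B has the HOMO of partner B at -6.3 eV at B3LYP-D3(BJ)/def2-SVP, and partner A has the LUMO of partner A at -1.8 eV at B3LYP-D3(BJ)/def2-SVP. The gap from the HOMO of partner A to the LUMO of partner B at B3LYP-D3(BJ)/def2-SVP, 8.2 eV, is larger than the gap from the HOMO of partner B to the LUMO of partner A at B3LYP-D3(BJ)/def2-SVP, 4.5 eV.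

How far have the bonds come at the saddle point? For this question, by bond order is meant the Wiberg bond order in the IAO basis, by charge the IAO charge, at B3LYP-D3(BJ)/def2-SVP. Partner B has given up 0.30 e of charge at the transition state, and partner A has taken up 0.30 e of charge at the transition state. The optimised structure carries a bond order of 0.70 for C3-C8 at the transition state, a bond order of 0.28 for C4-C9 and a bond order of 0.76 for C3-C4. C3-C8 has covered 66% of the way to its product bond order, and C4-C9 has covered 25% of the way to its product bond order. Of the bond that breaks, C3-C4 has covered 25% of the way to its product bond order. The path runs in one stage, with a synchronicity of 0.65 at the transition state. The three forming and breaking bonds have made 39% of their change in bond order on average at the transition state. The blind forecast that the transition state would be central does not hold: the transition state is early.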